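Look at the drawn structures with me, starting with the methoxy member, `CO[c:3]1[n:5][cH:4][nH:2][cH:6]1`. You see a five-membered ring with two nitrogens, N2 carrying a hydrogen and N5 carrying none. Between them sits C4. On the other side of the ring C3 and C6 are neighbours. C6 holds the hydrogen H6, and C3 holds the methoxy group. What happens to H6? Read the whole step: `CO[c:3]1[n:5][cH:4][nH:2][cH:6]1>>CO[C@H:3]1[N:5]=[CH:4][NH+:2]=[C-:6]1`. C6-H6 breaks and C3-H6 forms. The three atoms C3, C6 and H6 make up a ring of three atoms at the transition state. In the drawn product C3 is a saturated carbon with four single bonds, C6 carries a formal negative charge and N2 a formal positive one.

What differs from member to member? Only the group on C3, the carbon that takes up H6. The hydrogen member is `[cH:3]1[cH:6][nH:2][cH:4][n:5]1`, the hydroxy member `O[c:3]1[cH:6][nH:2][cH:4][n:5]1`, the amino member `N[c:3]1[cH:6][nH:2][cH:4][n:5]1` and the methyl member `C[c:3]1[cH:6][nH:2][cH:4][n:5]1`. You can group them by the atom that is joined to C3. In the methoxy and hydroxy members it is an oxygen, in the amino member a nitrogen, in the methyl member a carbon, and in the hydrogen member a hydrogen. In every member the group sits on a reacting atom, next to C6 and next to N5.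

Which order of barriers would you guess from that alone? A forecaster who saw only the structures reasoned that the group on C3 is conjugated with the ring in the reactant and should give that up once C3 becomes saturated. A strong donor would then stabilise the reactant and should push the barrier up. The forecaster held that amino is the strongest donor of the set and expected it at the top. The forecaster thought that hydroxy conjugates a shade more strongly than methoxy, and it reasoned that the methyl on oxygen would help the transition state a little. Methyl was expected to sit just above the parent. The hydrogen member should, to the forecaster, be the easiest.

Now you need energies, and a convention for them: the level is ωB97M-V/def2-TZVP//B3LYP-D3(BJ)/def2-SVP in the gas phase and the energies are given in electronic energy, unless something else is named; a barrier is counted from the minimum at the reactant end of the path. On the order of the five, the forecast that the barriers would rise in the order the hydrogen member, the methyl member, the methoxy member, the hydroxy member and the amino member does not hold: in rising order of the barrier: the methyl member, 61.3 kcal/mol, and the hydrogen member, 61.7 kcal/mol, and the amino member, 62.1 kcal/mol, about the same; the methoxy member, 64.1 kcal/mol, and the hydroxy member, 64.9 kcal/mol, about the same. Across the set this level gives a range of 3.6 kcal/mol between the lowest and the highest value of the barrier in the series.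

What else changes from member to member? Take the reaction energy. The calculation gives, in rising order of the reaction energy between the minima at the two ends of the path at ωB97M-V/def2-TZVP: the hydrogen member, 48.0 kcal/mol; the methyl member, 50.1 kcal/mol; the amino member, 54.2 kcal/mol; the methoxy member, 55.3 kcal/mol; the hydroxy member, 57.1 kcal/mol. Does the reaction energy go along with the barrier here?

Among the five members, in every pair that differs in both, the lower barrier at ωB97M-V/def2-TZVP goes with the lower reaction energy between the minima at the two ends of the path.

Now the geometry at the saddle point, and there the bond that is given up. At this level you find, in rising order of the length of C6-H6 at the transition state: the hydrogen member, 1.38 Å, and the methyl member, 1.39 Å, about the same; the methoxy member, 1.46 Å, and the amino member, 1.48 Å, and the hydroxy member, 1.48 Å, about the same. Does that distance go along with the barrier as well?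

Among the five members, in every pair that differs in both, the lower barrier goes with the shorter C6-H6 distance at the transition state; in two further pairs the barrier differs though that distance does not.

How far has the hydrogen travelled at the top? One definition before you ask: by bond order is meant the Wiberg bond order in the IAO basis, at B3LYP-D3(BJ)/def2-SVP. For the parent, the calculation finds that the two forming and breaking bonds have made 58% of their change in bond order on average at the transition state of the hydrogen member, and the transition state of the hydrogen member is central. For the member we began with, the calculation finds that the two forming and breaking bonds have made 65% of their change in bond order on average at the transition state of the methoxy member, and the transition state of the methoxy member is late.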